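`C[CH:5](C)[C@H:2](N)[C@H:7](O)[CH:8]=O`

C5-C8 has to form, C7-C8 and C2-C5 have to break, and the step as drawn is `C[CH:5](C)[C@H:2](N)[C@H:7](O)[CH:8]=O>>N/[CH:2]=[CH:7]\O.C[CH:5](C)[CH:8]=O`. C7-C2 rises to a double bond in the same step. Let us walk around the structure on the board. C2 carries the amino group and C7 the hydroxyl group, and these two carbons stay joined to each other. C5 is the carbon of the isopropyl group that bears both methyl groups, and in the reactant it is bonded to C2. C8 is the aldehyde carbon, and in the reactant it is bonded to C7. One molecule goes in and two come out: C5 and C8 are bonded to each other in `CC(C)C=O`, and C2 and C7 remain as `N/C=C\O`, with the amino group and the hydroxyl group still in place.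

At the saddle point the reacting atoms form a ring of four atoms: C2, C5, C8 and C7. We find that saddle point, and the minima on both sides, by optimising at B3LYP-D3(BJ)/def2-SVP. The energies at M06-2X/def2-TZVP and ωB97M-V/def2-TZVP are single points on those same geometries. How high is this saddle point? How much does the answer differ from one of these levels to the next? And where do the products end up at each of them?

Before we write any energy on the board, we agree on a convention: unless something else is named, an energy here is an electronic energy at B3LYP-D3(BJ)/def2-SVP in the gas phase, and a barrier is counted from the minimum at the reactant end of the path. We take the two single-point levels in the order in which we named them. In electronic energy in the gas phase, the change from B3LYP-D3(BJ)/def2-SVP to M06-2X/def2-TZVP//B3LYP-D3(BJ)/def2-SVP raises the barrier, counted from the minimum at the reactant end of the path, by 4.7 kcal/mol. The second name on the board brings its own entry: in electronic energy in the gas phase, the change from B3LYP-D3(BJ)/def2-SVP to ωB97M-V/def2-TZVP//B3LYP-D3(BJ)/def2-SVP raises the barrier, counted from the minimum at the reactant end of the path, by 5.7 kcal/mol.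

Now we write out the barriers themselves. With the saddle point and the minima on both sides kept as optimised at B3LYP-D3(BJ)/def2-SVP, the barrier in electronic energy above the minimum at the reactant end of the path in the gas phase comes to 65.3 kcal/mol at B3LYP-D3(BJ)/def2-SVP, 70.0 kcal/mol at M06-2X/def2-TZVP and 71.0 kcal/mol at ωB97M-V/def2-TZVP.

That leaves the product end of the path. The calculation gives a reaction energy of 8.5 kcal/mol in electronic energy between the minima at the two ends of the path at B3LYP-D3(BJ)/def2-SVP in the gas phase. Next on the board comes a reaction energy of 10.4 kcal/mol in electronic energy between the minima at the two ends of the path at M06-2X/def2-TZVP//B3LYP-D3(BJ)/def2-SVP in the gas phase. The third entry is a reaction energy of 11.3 kcal/mol in electronic energy between the minima at the two ends of the path at ωB97M-V/def2-TZVP//B3LYP-D3(BJ)/def2-SVP in the gas phase.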